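`[c:9]1([n:2](c2cc(c(cc2[n:6]1)F)F)C1C[CH2:5]1)-[c:1]1[cH:7]ncn[c:3]1[C:4]#N`

The rings come first: a six-membered ring with two nitrogens is joined through C1-C9 to a five-membered ring with two nitrogens, and that second ring is fused to a benzene ring carrying two fluorines. Here is the drawing: `[c:9]1([n:2](c2cc(c(cc2[n:6]1)F)F)C1C[CH2:5]1)-[c:1]1[cH:7]ncn[c:3]1[C:4]#N` You asked what it costs to swing one ring past the other, and the moving part is C1-C9. What happens here is a biaryl-type turn through the plane. Around C1-C9, C3 bears a cyano group, C7 bears a hydrogen, N2 bears a branched alkyl carbon and N6 is bare. That alkyl carbon belongs to a cyclopropyl ring on N2, and H5 is one of the hydrogens on that ring. At the top C3 faces N6 and C7 faces N2. Both geometries and energies come from OrbMol v2 (a neural network potential).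

A forecaster studied the drawing alone. The forecaster reasoned that both electron-poor rings could share pi density across C1-C9, which favoured flatness, though the gain looked modest. This flat form was judged the better of the two available, with the slim cyano group beside unhindered N6 and small H7 beside the cyclopropyl group, and the approach of electron-poor C4 to the lone pair on N6 seemed tolerable, even slightly attractive, though the cyano group would bend outward a little. The real cost was placed on the other side, where H7 ran into the cyclopropyl ring, with H5 or the methine hydrogen pressed close, and the forecaster supposed that rotation of that ring and splaying of the angles at C1 and C9 softened the clash. With both sides ortho-substituted, the forecaster settled on a fairly wide twist at the minimum, wider than for a simple unsubstituted partner. The barrier was pictured as low, as lost steric comfort was partly repaid by regained conjugation.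

Now the calculation, with the geometry first. The twist of one ring against the other moves from about 50° through 13° at the top to about 50°. On the twist at the start the forecaster gave 48°, which is about 2° too narrow. Next, read the contacts. Where C3 passes N6, C4···N6 closes to 2.68 Å at the top, and where C7 passes N2, H7···H5 closes to 2.28 Å at the top. The angle C1-C9-N2 reads 127° at the top, against 124° at the outset and 123° at the finish. C1-C9 is 1.47 Å at all three points. The potential was fitted to ωB97M-V in def2-TZVPD. Your answer comes with the energies. The zero is the starting minimum, with gas-phase electronic energy. The second minimum sits 2.5 kcal/mol above the first. The swing costs an 8.1 kcal/mol barrier. The barrier rests on a single initial conformer. The finish carries a return barrier of 5.6 kcal/mol. For the barrier the guess stood at 5.0 kcal/mol, 3.1 kcal/mol too low. One limit remains for you to keep in mind. Only this passage was computed, not the one that brings C3 past N2.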